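`C[C:3]1(C)N[C:5](=[O:4])O[C:6]1(O)[OH:7]`

Two methyl groups sit on C3, two hydroxyl groups sit on C6, and C5 carries the carbonyl oxygen O4 in the step `C[C:3]1(C)N[C:5](=[O:4])O[C:6]1(O)[OH:7]>>C[C:3]1(C)N[C:5]1(O[C:6](O)=[O:7])[OH:4]`. In this step, as in every member of its class, a carbon-carbon bond forms, a hydrogen-oxygen bond forms, a carbon-carbon bond breaks, a hydrogen-oxygen bond breaks, a carbon-oxygen single bond becomes a double bond and a carbon-oxygen double bond becomes a single bond; the members are steps that start from one molecule, all from two public data sets and recomputed here. The sorting looks at the changing bonds and at which of them share an atom, at nothing beyond in the molecule; the members hold up to 10 non-hydrogen atoms. The reactant is a cyclic carbamate, a five-membered ring made up of C3, the ring nitrogen, C5, the ring oxygen and C6. The ring nitrogen bears one hydrogen and joins C3 to C5, and the ring oxygen joins C5 to C6. C3 is bonded to its two methyl groups, the nitrogen and C6. C6 is bonded to C3 and to three oxygens: the ring oxygen and those of its two hydroxyl groups. C5 is bonded to the nitrogen, the ring oxygen and O4, and it bears no hydrogen. Of the two hydroxyl groups on C6, the one that reacts is O7-H7. C3-C6 breaks, which opens the five-membered ring, and C3-C5 forms. O7-H7 breaks and O4-H7 forms, which passes H7 from O7 on C6 to O4 on C5. C6-O7 rises to a double bond and C5-O4 drops to a single bond. At the saddle point the reacting atoms C3, C5, O4, H7, O7 and C6 form a ring of six atoms. New in the product is a three-membered ring of C3, the nitrogen and C5. C5 now bears a hydroxyl group and the former ring oxygen, through which it holds an open chain ending in C6, a carbon with a double bond to O7 and one hydroxyl group. Both barriers are electronic energies in the gas phase, counted from the minimum at the reactant end of the path, on geometries from B3LYP-D3(BJ)/def2-SVP. At B3LYP-D3(BJ)/def2-SVP this step's barrier is 86.8 kcal/mol, at ωB97M-V/def2-TZVP 89.4 kcal/mol: a move by +2.6 kcal/mol. Its class, 178 steps computed alike, has a median of +4.3 kcal/mol for that change, with eight of ten from +1.9 kcal/mol to +7.0 kcal/mol: this step lies inside that span. For a next step of this class computed alike, add the class's median to its barrier at B3LYP-D3(BJ)/def2-SVP and allow 2.7 kcal/mol either way for the barrier at ωB97M-V/def2-TZVP: the sum lay that near in eight of ten or more of the steps counted. This step's own barriers, 86.8 kcal/mol at B3LYP-D3(BJ)/def2-SVP and 89.4 kcal/mol at ωB97M-V/def2-TZVP, differ by 2.6 kcal/mol; once the median is added the distance is 1.7 kcal/mol (the sum: 91.1 kcal/mol): within the allowance. The 178 steps counted include this step.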